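`C/[N:5]=[C:1](\C)[O:4][c:2]1ccc(C(F)F)cc1`

One methyl group sits on N5 and another on C1, and the ring carbon C2 has a difluoromethyl group para to it on the benzene ring. Drawn with its labels, the step is `C/[N:5]=[C:1](\C)[O:4][c:2]1ccc(C(F)F)cc1>>C[N:5]([C:1](C)=[O:4])[c:2]1ccc(C(F)F)cc1`. As drawn, from left to right, this step is a Chapman rearrangement. The molecule on the left is an aryl imidate: a double bond joins N5 to C1, and a single bond joins C1 to O4, the oxygen that ties this carbon to the ring at C2. The molecule on the right is a tertiary amide, an acetamide in which N5 carries the aryl ring through C2 and O4 is a carbonyl oxygen on C1. Both sides are single neutral molecules made of the same atoms, isomers of one another, with no formal charge on any atom. On the product side C2-N5 is a new bond, and C2-O4 is gone. The two atoms at stake for C2, N5 and O4, are both bonded to C1, which places this exchange across a single carbon. O4-C1 rises to a double bond, and C1-N5 drops to a single bond. In this class one molecule becomes another; the two reaction energies told here are taken between the reactant and the product, each at its lowest located minimum, as the product side's energy less the reactant side's; the level is B3LYP-D3(BJ)/def2-SVP in the gas phase, for geometries and harmonic frequencies too. A correction of +0.6 kcal/mol leads from this step's reaction energy of -20.8 kcal/mol in electronic energy to -20.2 kcal/mol with zero-point energy. Every vibration keeps some energy even at absolute zero, its zero-point energy; the number of molecules stays the same, so no free motion is traded for vibration: the correction comes from vibrations that have grown stiffer or softer. Class aside, over 14,077 computed steps in which one molecule becomes another, none larger than 26 non-hydrogen atoms, the median of the corrections is 0.0 kcal/mol and four in five fall between -0.9 kcal/mol and +1.8 kcal/mol; for a step whose class is not counted, that gives: the electronic reaction energy as it stands, margin 1.8 kcal/mol. Within the class, over 151 counted steps, the correction has its median at +0.6 kcal/mol; +0.3 kcal/mol to +0.8 kcal/mol holds four of five; this step lies inside that range. The class's rule gives a further step's reaction energy with zero-point energy as its electronic reaction energy plus 0.6 kcal/mol, give or take 0.3 kcal/mol (how far that range reaches from its median); neither margin says how accurate a reaction energy is at this level: each measures the spread of the correction. On this step the coarser rule adds nothing: -20.8 kcal/mol against -20.2 kcal/mol computed, 0.6 kcal/mol apart, inside the coarser rule's margin of 1.8 kcal/mol. With the class's median, -20.8 kcal/mol plus 0.6 kcal/mol, the estimate for this step, -20.2 kcal/mol, meets the computed value to the tenth; on this step the class's rule is the closer of the two.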